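Let us put the structures on the board and read them slowly. Both reactions start from the dipole `C1CC1[C:5]#[N+:6][O-:2]`, and it meets one of two alkynes, `C1CC1[C:3]#[CH:9]` or `COB(OC)[C:3]#[CH:9]`. For the cyclopropyl member the whole step is drawn as `C1CC1[C:5]#[N+:6][O-:2].C1CC1[C:3]#[CH:9]>>C1CC1[c:5]1[n:6][o:2][c:3](C2CC2)[cH:9]1`. Two bonds form, C5-C9 and O2-C3. The terminal carbon C9 carries a hydrogen in both alkynes. C3 is the atom that varies: it bears the cyclopropyl group in one alkyne and the dimethoxyboryl group in the other. So the one change sits directly on an atom that takes on a new bond, and the boron of the dimethoxyboryl group stands right on C3.

What would a chemist make of that from the drawing alone? The forecaster reasoned that the cyclopropyl alkyne would behave like a plain and slightly deactivated alkyl alkyne. The forecaster argued that the empty p orbital on boron would still conjugate with the alkyne and lower its orbital energies. The forecaster pictured the boryl alkyne as a mildly activated and electron-poor partner. It expected the dimethoxyboryl member to have the lower barrier. The forecaster expected a clear gap that the methoxy groups would damp by tempering the acceptor strength of boron.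

For the energies that come now, unless something else is named, barriers are counted from the separated molecules and given in electronic energy, in the gas phase, at ωB97M-V/def2-TZVP//B3LYP-D3(BJ)/def2-SVP. On the order of the two members, the blind forecast that the dimethoxyboryl member would have the lower barrier holds: the barrier in electronic energy above the separated molecules at ωB97M-V/def2-TZVP//B3LYP-D3(BJ)/def2-SVP in the gas phase for the dimethoxyboryl member, 10.5 kcal/mol, is lower than that for the cyclopropyl member, 14.1 kcal/mol. The blind forecast of 3.0 kcal/mol for the gap by which the dimethoxyboryl member would lie below the other, both barriers taken in electronic energy above the separated molecules at ωB97M-V/def2-TZVP//B3LYP-D3(BJ)/def2-SVP in the gas phase, came out 0.6 kcal/mol too small, which counts as a hit. In the calculation, the barrier in electronic energy above the separated molecules at ωB97M-V/def2-TZVP//B3LYP-D3(BJ)/def2-SVP in the gas phase of the cyclopropyl member lies 3.6 kcal/mol above that of the dimethoxyboryl member.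

Now we stand at the two transition states and take the bonds one at a time. A word on our vocabulary: the bond orders are of Wiberg's kind, in the IAO basis and the charges are IAO charges, at B3LYP-D3(BJ)/def2-SVP. The group varies on C3, and O2 is the atom that comes to it. We begin with that new bond: O2-C3 at the transition state of the dimethoxyboryl member, 2.51 Å, is longer than that bond at the transition state of the cyclopropyl member, 2.43 Å. The other new bond goes to the terminal carbon: C5-C9 at the transition state of the dimethoxyboryl member, 2.14 Å, is shorter than that bond at the transition state of the cyclopropyl member, 2.19 Å. Where do these saddle points stand along the path? The transition state is early in both members.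

We turn to the charges on the two alkyne carbons, starting from the carbon with the group. The charge on C3 at the transition state of the cyclopropyl member, 0.01 e, is more positive than that at the transition state of the dimethoxyboryl member, -0.11 e. Its neighbour at the other end of the alkyne gives the second contrast: the charge on C9 at the transition state of the dimethoxyboryl member, -0.22 e, is more positive than that at the transition state of the cyclopropyl member, -0.27 e. On the atoms of the dipole, the two members are about the same in the charge on C5 and the charge on O2, all at the transition state.

Where does each step end, with the ring closed? The reaction energy in electronic energy between the separate, relaxed molecules of the two sides at ωB97M-V/def2-TZVP//B3LYP-D3(BJ)/def2-SVP in the gas phase for the cyclopropyl member, -86.5 kcal/mol, is lower than that for the dimethoxyboryl member, -80.8 kcal/mol. We also hold a second pair of barriers for these two transition states: the barrier in electronic energy above the separated molecules at B3LYP-D3(BJ)/def2-SVP in the gas phase for the cyclopropyl member, 10.1 kcal/mol, is higher than that for the dimethoxyboryl member, 5.4 kcal/mol.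

Does the charge on C9 at the transition state go along with the barrier here?

In this pair the lower barrier in electronic energy above the separated molecules at ωB97M-V/def2-TZVP//B3LYP-D3(BJ)/def2-SVP in the gas phase goes with the less negative charge on C9 at the transition state.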